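Start with the azide `Clc1ccccc1[N:6]=[N+:5]=[N-:8]`. Its chain of three nitrogens carries the ortho-chlorophenyl ring on N6, N5 stands in the middle with the formal positive charge, and N8 is the bare end, bonded to N5 alone and carrying the formal negative charge. The partner `O=C1OC[CH:9]=[CH:2]1` is a ring of five atoms with its double bond between C2 and C9. C2 is bonded to the carbonyl carbon of the ring ester, and C9 is bonded to the methylene carbon, which leads on to the ring oxygen. Each alkene carbon bears one hydrogen, so the two differ in what stands next to them.

Which atoms can join? The two ends of the chain, N6 and N8, must each bond to one alkene carbon, and there are two ways to pair them. Path 1 is `Clc1ccccc1[N:6]=[N+:5]=[N-:8].O=C1OC[CH:9]=[CH:2]1>>O=C1OC[C@H:9]2[N:8]=[N:5][N:6](c3ccccc3Cl)[C@@H:2]12`: N6-C2 forms and N8-C9 forms, and the aryl-bearing nitrogen ends up on the carbon beside the carbonyl. Path 2 is `Clc1ccccc1[N:6]=[N+:5]=[N-:8].O=C1OC[CH:9]=[CH:2]1>>O=C1OC[C@H:9]2[N:6](c3ccccc3Cl)[N:5]=[N:8][C@@H:2]12`: N6-C9 forms and N8-C2 forms, and the aryl-bearing nitrogen ends up on the carbon beside the methylene group. On each path two bonds form, the bond between the alkene carbons drops to a single bond, and N6-N5 drops to a single bond. The three nitrogens and the two alkene carbons close a new ring of five atoms, fused to the ester ring.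

Which pairing should have the lower barrier? The forecaster reasoned that the ester carbonyl polarised the double bond and gave C9 the large coefficient in the alkene's empty orbital. It reasoned that the azide would act through its filled orbital, and that this orbital would have its larger lobe on N6. The forecaster reasoned that the best orbital match would pair N6 with C9 and N8 with C2. The forecaster argued that the twisted aryl group would meet the carbonyl oxygen on path 1, and that it would face the open methylene side on path 2. The forecaster expected that path 2 would have the lower barrier.

Unless something else is named, barriers are counted from the separated molecules and given in electronic energy, in the gas phase, at ωB97M-V/def2-TZVP//B3LYP-D3(BJ)/def2-SVP. The blind forecast that path 2 would have the lower barrier does not hold: the barrier in electronic energy above the separated molecules at ωB97M-V/def2-TZVP//B3LYP-D3(BJ)/def2-SVP in the gas phase on path 2, 16.6 kcal/mol, and that on path 1, 17.4 kcal/mol, are about the same.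

How far have the new bonds come when each path reaches its transition state? The charges are IAO charges and the bond orders are of Wiberg's kind, in the IAO basis, at B3LYP-D3(BJ)/def2-SVP. In the calculation, N6-C2 has made 36% of its change in bond order at the transition state of path 1, and N8-C9 has made 45% of its change in bond order. The transition state of path 1 is central. On path 2, N6-C9 has made 40% of its change in bond order at the transition state of path 2, and N8-C2 has made 38% of its change in bond order. At the transition state of path 2, N6-C9 and N8-C2 are about equally far along, and the transition state of path 2 is early.

What do the two barriers say when set side by side? The barrier in electronic energy above the separated molecules at ωB97M-V/def2-TZVP//B3LYP-D3(BJ)/def2-SVP in the gas phase of path 1 and that of path 2 lie 0.8 kcal/mol apart, which counts as about the same, and path 2 and path 1 lie too close to name a winner.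

Where do the two transition states differ in charge? The azide ends come up for comparison here. The charge on N6 at the transition state of path 1, -0.15 e, is more positive than that at the transition state of path 2, -0.18 e. The charge on N8 at the transition state of path 1, -0.17 e, is more negative than that at the transition state of path 2, -0.12 e. The alkene carbons are the next atoms to read. The calculation has C2 with a charge of -0.17 e at the transition state of path 1 and C9 with a charge of -0.14 e. Path 2 has C2 with a charge of -0.22 e at the transition state of path 2 and C9 with a charge of -0.10 e.

Where do the two fused products lie? The reaction energy in electronic energy between the separate, relaxed molecules of the two sides at ωB97M-V/def2-TZVP//B3LYP-D3(BJ)/def2-SVP in the gas phase on path 2, -26.1 kcal/mol, is higher than that on path 1, -27.6 kcal/mol.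

A last question concerns the barriers from the optimisation itself. In the calculation, the barrier in electronic energy above the separated molecules at B3LYP-D3(BJ)/def2-SVP in the gas phase on path 2, 11.9 kcal/mol, and that on path 1, 11.3 kcal/mol, are about the same.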